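Let us begin at the reactant end of the path, with the two molecules on the board as drawn: `C=CC[N:7]=[N+:8]=[N-:5].FC(F)(F)OC[C:1]#[CH:2]>>C=CC[n:7]1[n:8][n:5][cH:2][c:1]1COC(F)(F)F`.

As drawn, from left to right, this step is a 1,3-dipolar cycloaddition of an azide to an alkyne.

Take the azide on the left. Its three nitrogens form a chain, N7, N8, N5, with the formal positive charge on N8 and the formal negative charge on N5. N7 carries the allyl group, and the reaction as drawn leaves the double bond of that group unchanged. Now the alkyne. C1 and C2 share the triple bond. C2 is the terminal carbon and carries a hydrogen. C1 carries a methylene group, and that methylene leads through an oxygen to the trifluoromethyl group.

On the right of the arrow the two molecules have become one, with a five-membered ring in it. The ring runs N7, N8, N5, C2, C1 and back to N7. N7 still holds the allyl group, and C1 still holds the methylene arm.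

Two bonds form: N7-C1 and N5-C2. N7, the nitrogen with the allyl group, is then joined to C1, the carbon with the methylene arm. N5, the end of the chain, is then joined to C2, the carbon with the hydrogen. N8 stands between N7 and N5 and forms no new bond in the drawing.

Before we put numbers on the board, we agree on two conventions. Energies are given in electronic energy at B3LYP-D3(BJ)/def2-SVP in the gas phase, unless something else is named, and a barrier is counted from the complex of the two partners. By bond order is meant the Wiberg bond order in the IAO basis, by charge the IAO charge.

The pairs to look at are N7 with C1 and N5 with C2. At 2% of the stretch of the path in which the bonds change the electronic energy at B3LYP-D3(BJ)/def2-SVP in the gas phase is 9.9 kcal/mol above the complex of the two partners, with N7-C1 at 2.48 Å (bond order 0.07), N5-C2 at 2.50 Å (0.07).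

Where does the transition state lie? The transition state is reached at 31% of the stretch of the path in which the bonds change.

How far have the two forming bonds come there? Early or late is judged here by the bond orders: on average the two forming bonds have come 22% of their way at the transition state (early under 40%, late over 60%), which makes it early; the place on the way, in per cent of the stretch, is a second measure. Along the path the bonds change in one stage.

How high is the climb to that transition state? The calculation gives a barrier in electronic energy above the complex of the two partners at B3LYP-D3(BJ)/def2-SVP in the gas phase that comes to 17.0 kcal/mol. Next to it stands a barrier in electronic energy above the complex of the two partners at ωB97M-V/def2-TZVP//B3LYP-D3(BJ)/def2-SVP in the gas phase that comes to 21.3 kcal/mol.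

What lengths and bond orders do N7-C1 and N5-C2 have in the stretch beyond the transition state? At 77% of the stretch of the path in which the bonds change the electronic energy at B3LYP-D3(BJ)/def2-SVP in the gas phase is 25.0 kcal/mol below the complex of the two partners, with N7-C1 at 1.74 Å (bond order 0.89), N5-C2 at 1.57 Å (1.05). The path goes on beyond the point at 77% of that stretch: the energy there is still 45.4 kcal/mol above the minimum at the product end of the path. For the step as drawn, the calculation finds a reaction energy of -70.4 kcal/mol in electronic energy between the minima at the two ends of the path at B3LYP-D3(BJ)/def2-SVP in the gas phase.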